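Take `C/[N:6]=[C:7](N)/[C:3](C)=[C:8](/C)N`, the amino member, and `C/[N:6]=[C:7](C)/[C:3](C)=[C:8](/C)N`, the methyl member. Read along the chain and you find the same skeleton in both: N6 is double-bonded to C7, C7 is joined to C3, and C3 is double-bonded to C8. N6 carries a methyl group, C3 carries a methyl group, and C8 carries a methyl group and an amino group. What differs? Only the group on C7, which is an amino group in one member and a methyl group in the other. That group stands directly on a reacting atom: C7 is bonded to N6 and to C3, and both of those bonds change. What has to happen in the step? C8-N6 forms and closes a ring of four atoms, C7-C3 rises to a double bond, and C3-C8 and C7-N6 each drop to a single bond.

So what should the group on C7 do to the barrier? The forecaster reasoned that an amino group on C7 would push its lone pair toward N6 and strongly stabilise the reactant. Part of that stabilisation should be lost at the transition state. The forecaster argued that the amino group would also make N6 less willing to engage C8. A methyl group on C7 was thought to offer only mild stabilisation of the reactant. The forecaster expected the methyl member to have the lower barrier, and it also guessed a size for the gap.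

Barriers are counted from the minimum at the reactant end of the path; unless something else is named they are given in electronic energy, in the gas phase, at ωB97M-V/def2-TZVP//B3LYP-D3(BJ)/def2-SVP. The blind forecast that the methyl member would have the lower barrier holds: the barrier in electronic energy above the minimum at the reactant end of the path at ωB97M-V/def2-TZVP//B3LYP-D3(BJ)/def2-SVP in the gas phase for the amino member, 46.3 kcal/mol, is higher than that for the methyl member, 43.0 kcal/mol. On the size of the gap, the blind forecast of 3.0 kcal/mol for the gap by which the methyl member would lie below the other, both barriers taken in electronic energy above the minimum at the reactant end of the path at ωB97M-V/def2-TZVP//B3LYP-D3(BJ)/def2-SVP in the gas phase, came out 0.3 kcal/mol too small, which counts as a hit. Put as one difference between the two members, the barrier in electronic energy above the minimum at the reactant end of the path at ωB97M-V/def2-TZVP//B3LYP-D3(BJ)/def2-SVP in the gas phase of the amino member lies 3.3 kcal/mol above that of the methyl member.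

Now you can turn to the transition states. By bond order is meant the Wiberg bond order in the IAO basis, at B3LYP-D3(BJ)/def2-SVP. How far apart are the two ends of the chain when the ring is closing? C8-N6 at the transition state of the methyl member, 2.21 Å, and that bond at the transition state of the amino member, 2.19 Å, are about the same. And where on the path do these saddle points stand? The transition state is early in both members.

Where does the step end? The reaction energy in electronic energy between the minima at the two ends of the path at ωB97M-V/def2-TZVP//B3LYP-D3(BJ)/def2-SVP in the gas phase for the methyl member, 15.5 kcal/mol, is lower than that for the amino member, 23.1 kcal/mol.

One last look, at the barriers from the geometry optimisations. The amino member has a 46.5 kcal/mol barrier in electronic energy above the minimum at the reactant end of the path at B3LYP-D3(BJ)/def2-SVP in the gas phase for the amino member. The methyl member has a 43.5 kcal/mol barrier in electronic energy above the minimum at the reactant end of the path at B3LYP-D3(BJ)/def2-SVP in the gas phase for the methyl member.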